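`CC(=O)[N-:9]/[N+:6](C)=[N:4]/C.C[CH:3]=[CH2:5]>>CC(=O)[N:9]1[N:6](C)[N:4](C)[CH2:5][C@@H:3]1C`

`CC(=O)[N-:9]/[N+:6](C)=[N:4]/C.CO[CH:3]=[CH2:5]>>CO[C@@H:3]1[N:9](C(C)=O)[N:6](C)[N:4](C)[CH2:5]1`

The two reactions drawn here belong to one class: read from left to right, each is a 1,3-dipolar cycloaddition of an azimine to an alkene.

The single change between the two structures is the group on C3, an atom that takes up a new bond: the methyl member carries a methyl group there, the methoxy member a methoxy group, bound to C3 through its oxygen. The azimine is identical in both members, an open chain of three nitrogens. N9 carries the formal negative charge and an acetyl group, N6 in the middle carries the formal positive charge and a methyl group, and N4 carries a methyl group and is drawn with a double bond to N6. The alkene is a terminal one: C5 is its methylene end, and C3 is the substituted carbon, with one hydrogen. In both members two new bonds form, N4-C5 and N9-C3, so the ends of the nitrogen chain join the ends of the alkene. C5-C3 drops to a single bond, N4-N6 drops to a single bond, and no pair of bonded atoms comes apart. Each product is a neutral, saturated five-membered ring of N9, N6, N4, C5 and C3, with the acetyl group on N9 and methyl groups on N6 and N4.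

The kind of energy and the medium stay the same throughout: electronic energy, in the gas phase; at 1.0 kcal/mol or less a gap counts as too close to call; both levels use one set of geometries, optimised at B3LYP-D3(BJ)/def2-SVP; the zero of both barriers is the separated molecules. At M06-2X/def2-TZVP one finds a barrier of 12.5 kcal/mol for the methyl member and of 10.0 kcal/mol for the methoxy member; the gap is 2.5 kcal/mol, and the lower barrier is the methoxy member's. The methyl member comes to a barrier of 11.5 kcal/mol at ωB97M-V/def2-TZVP, the methoxy member to one of 8.9 kcal/mol; the methoxy member's is the lower by 2.6 kcal/mol. Between M06-2X/def2-TZVP and ωB97M-V/def2-TZVP the two barriers move by -1.0 kcal/mol (the methyl member) and -1.1 kcal/mol (the methoxy member): the gap (the methoxy member's barrier less the methyl member's) goes from -2.5 kcal/mol to -2.6 kcal/mol and so moves by 0.1 kcal/mol. Over 210 counted pairs, made of 168 reactions of this class, the same change of level moves a barrier by 0.5 kcal/mol in the median and a pair's gap by 0.2 kcal/mol, sizes without sign; eight of ten gaps move by 0.5 kcal/mol or less; taken over the 139 pairs whose gap is called at M06-2X/def2-TZVP: the same order at ωB97M-V/def2-TZVP in 128, the other order in none, too close to call in 11; this pair is one of those counted. Turning to a further pair of the class, the gap at ωB97M-V/def2-TZVP is estimated as the gap at M06-2X/def2-TZVP, plus or minus 0.5 kcal/mol in eight cases of ten; a barrier by itself moves by 0.5 kcal/mol in the median, at least twice as far as a gap (0.2 kcal/mol); these numbers are on the change of level alone, not on how true either level is. With 0.1 kcal/mol, the move of this pair's gap lies within the allowance of 0.5 kcal/mol; the order of the two holds, with the methoxy member the lower at M06-2X/def2-TZVP as at ωB97M-V/def2-TZVP.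

How often such an estimate holds was counted on some computed cases of the class; for further cases it may hold less often.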